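Notes to self, one step to think through: `C[S@@:9](=[O:4])[S:3][CH2:6]c1cccc(F)c1>>C[S:9][OH:4].Fc1cccc([CH:6]=[S:3])c1`.

The forecaster thought of O4 as an internal base that would reach over to H6 on C6. The step drawn here, read from left to right, is a syn elimination of a thiosulfinate over five centres, giving a thiocarbonyl compound and a sulfenic acid.

Reading the drawing: S9 carries a methyl group, is double-bonded to O4 and is single-bonded to S3. S3 is joined to C6, and C6 carries H6 and a meta-fluorophenyl ring. Going across the arrow, H6-C6 breaks, S3-S9 breaks and H6-O4 forms. C6-S3 rises to a double bond and S9-O4 drops to a single bond. The reacting atoms O4, S9, S3, C6 and H6 make up a ring of five atoms.

Now the reasoning from structures alone. The forecaster reasoned that S3-S9 would be a weak bond to break, weaker than a carbon-sulfur bond. It argued that the benzylic position should help, and that conjugation with the aryl ring should stabilise the thiocarbonyl product. The forecaster judged that the meta fluorine would be too remote to change much, and that the methyl on S9 would play no part. It expected the five-atom array to be a reasonable geometry. The forecaster concluded that these points together would fix its estimate of the barrier. It thought that thiocarbonyl products would be less stable than alkenes, and that the transition state should therefore be central. The forecaster pictured H6 standing roughly midway between carbon and oxygen, with H6-O4 stretched. The forecaster expected S3-S9 to be well on its way to breaking at the transition state, since that cleavage should be cheap.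

Now the calculation, geometry to begin with, and the sulfur-sulfur bond is the one to look at. The optimised reactant has S3-S9 measuring 2.23 Å at the reactant end of the path. Moving along the path, the computed structure shows S3-S9 measuring 2.55 Å at the transition state. The forecast of 2.75 Å for S3-S9 proved 0.20 Å too long.

Over to the hydrogen. On the reactant side it sits on C6, with H6-C6 measuring 1.10 Å at the reactant end of the path. The saddle point of the calculation has H6-C6 measuring 1.36 Å at the transition state on the carbon side and H6-O4 measuring 1.24 Å on the oxygen side. The forecast of 1.35 Å for H6-O4 proved 0.11 Å too long. The new bond ends up with H6-O4 measuring 0.98 Å at the product end of the path. The ring of reacting atoms comes with an angle H6-C6-S3-S9 of 3° at the transition state.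

Next, how high the climb is. The setting, unless another is named: electronic energy with zero-point energy, ωB97M-V/def2-TZVP//B3LYP-D3(BJ)/def2-SVP, the gas phase, with a barrier measured from the minimum at the reactant end of the path. The calculation gives a 20.8 kcal/mol barrier in electronic energy with zero-point energy above the minimum at the reactant end of the path at ωB97M-V/def2-TZVP//B3LYP-D3(BJ)/def2-SVP in the gas phase. The blind forecast of 23.0 kcal/mol for the barrier in electronic energy with zero-point energy above the minimum at the reactant end of the path at ωB97M-V/def2-TZVP//B3LYP-D3(BJ)/def2-SVP in the gas phase proved 2.2 kcal/mol too high. Between the two ends of the path stands a 13.0 kcal/mol reaction energy in electronic energy with zero-point energy between the minima at the two ends of the path at ωB97M-V/def2-TZVP//B3LYP-D3(BJ)/def2-SVP in the gas phase.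

Last question: how far has each bond moved at the top of the climb? The bond orders are of Wiberg's kind, in the IAO basis and the charges are IAO charges, at B3LYP-D3(BJ)/def2-SVP. The hydrogen in transit shows a bond order of 0.44 for H6-O4 at the transition state beside a bond order of 0.44 for H6-C6. The bond order of H6-C6 at the transition state, 0.44, and that of S3-S9, 0.44, are about the same. The two remaining ring bonds stand at a bond order of 1.31 for C6-S3 at the transition state and a bond order of 1.11 for S9-O4.

Charges next, for the sulfur and oxygen of the sulfinyl group. The reactant has a charge of 0.96 e on S9 at the reactant end of the path and a charge of -0.80 e on O4. The saddle point has a charge of 0.72 e on S9 at the transition state and a charge of -0.65 e on O4. The hydrogen itself carries a charge of 0.16 e on H6 at the reactant end of the path, then a charge of 0.25 e on H6 at the transition state.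

Now progress, bond by bond. H6-O4 has covered 51% of the way to its product bond order, and H6-C6 has covered 54% of the way to its product bond order. S3-S9 has covered 47% of the way to its product bond order. The path runs in one stage, and along the path H6-C6 and H6-O4 change together. On average the three forming and breaking bonds stand at 51% of their change in bond order at the transition state. The blind forecast that the transition state would be central holds: this is a central transition state.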